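In `Fc1ccc([N:4]=[N+:3]=[N-:8])cc1.COC(=O)CC[C:1]#[CH:6]>>COC(=O)CC[c:1]1[n:8][n:3][n:4](-c2ccc(F)cc2)[cH:6]1` two bonds have to be made, N4-C6 and N8-C1. N4 is the azide nitrogen that bears the fluorophenyl ring, and N8 is the terminal nitrogen of the azide. C6 is the alkyne carbon that carries hydrogen, and C1 is the alkyne carbon that carries the chain.

What is changed? The second reaction joins the same azide, `[N-:8]=[N+:3]=[N:4]c1ccc(F)cc1`, to the alkyne `[CH:6]#[C:1]COCC`. In both alkynes C1 carries a methylene carbon, and the changed group sits on that methylene: (methoxycarbonyl)methyl in the one member, ethoxy in the other. The methylene stands next to C1, an atom that gains a bond, and the changed group touches no reacting atom directly. What happens to the barrier? Does N8-C1, the new bond at C1, respond to the change, or N4-C6, the new bond at C6?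

The barrier comes first. The setting, unless another is named: electronic energy, ωB97M-V/def2-TZVP//B3LYP-D3(BJ)/def2-SVP, the gas phase, with a barrier measured from the separated molecules. The calculation arrives at a barrier of 19.7 kcal/mol in electronic energy above the separated molecules at ωB97M-V/def2-TZVP//B3LYP-D3(BJ)/def2-SVP in the gas phase for the (methoxycarbonyl)methyl member. Beside it stands a barrier of 18.7 kcal/mol in electronic energy above the separated molecules at ωB97M-V/def2-TZVP//B3LYP-D3(BJ)/def2-SVP in the gas phase for the ethoxy member. The barrier in electronic energy above the separated molecules at ωB97M-V/def2-TZVP//B3LYP-D3(BJ)/def2-SVP in the gas phase of the ethoxy member lies 1.1 kcal/mol below that of the (methoxycarbonyl)methyl member.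

What do the two transition states look like? In each, the reacting atoms form a ring of five atoms. The bond orders are of Wiberg's kind, in the IAO basis, at B3LYP-D3(BJ)/def2-SVP. N8-C1 is the bond to ask about at the outset, as the new bond at the atom beside the changed chain. Across the pair, the two members are about the same in the N8-C1 distance, the share of its change in bond order that N4-C6 has made and the share of its change in bond order that N8-C1 has made, all at the transition state.

Then comes N4-C6, the new bond at C6. N4-C6 at the transition state of the (methoxycarbonyl)methyl member, 2.16 Å, is shorter than that bond at the transition state of the ethoxy member, 2.21 Å.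

How do the two new bonds stand to each other within one member? N4-C6 at the transition state of the (methoxycarbonyl)methyl member, 2.16 Å, and N8-C1, 2.17 Å, are about the same, and at the transition state of the (methoxycarbonyl)methyl member, N4-C6 and N8-C1 are about equally far along. In the other member, N4-C6 at the transition state of the ethoxy member, 2.21 Å, is longer than N8-C1, 2.15 Å, and at the transition state of the ethoxy member, N8-C1 and N4-C6 are about equally far along.

Where on the path does the saddle point stand? The transition state is early in both members.

Where does the step end? The product of each member carries the new ring, and the calculation compares the two ends directly: the reaction energy in electronic energy between the separate, relaxed molecules of the two sides at ωB97M-V/def2-TZVP//B3LYP-D3(BJ)/def2-SVP in the gas phase for the (methoxycarbonyl)methyl member, -72.6 kcal/mol, and that for the ethoxy member, -73.4 kcal/mol, are about the same.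

One question remains: how do the two barriers stand at the level used for the geometries? The barrier in electronic energy above the separated molecules at B3LYP-D3(BJ)/def2-SVP in the gas phase for the (methoxycarbonyl)methyl member, 13.3 kcal/mol, and that for the ethoxy member, 12.9 kcal/mol, are about the same.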